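Look at what sits on the reacting atoms in `C[n:9]1[n:1][c:6](C2CC2)[o:4][c:2]1=O>>C[N-:9][N+:1]#[C:6]C1CC1.O=[C:2]=[O:4]`. The step drawn here, read from left to right, is a loss of carbon dioxide from a 1,3,4-oxadiazol-2(3H)-one to a nitrile imine. You have a five-membered ring made up of N9, N1, C6, O4 and C2. What hangs on it? N9 carries a methyl group, C6 carries a cyclopropyl group, and C2 carries a carbonyl oxygen outside the ring, while N1 and O4 carry no substituent. Which bonds break? Two of them: C6-O4 and N9-C2. C2 and O4 are neighbours in the ring, and each of these two bonds ends at one of that pair. What becomes of C2? It is the central carbon of the carbon dioxide `O=[C:2]=[O:4]`, bonded to O4 and to the carbonyl oxygen, and C2-O4 rises to a double bond. And the other product? `C[N-:9][N+:1]#[C:6]C1CC1` is an open chain running N9, N1, C6. N9 bears a formal negative charge and N1 a formal positive one. C6-N1, drawn double in the ring, is a triple bond in this chain. Nothing was optimised in a solvent model: the gas-phase geometries are kept, and the energy in such a model is computed on them as they are; the level is B3LYP-D3(BJ)/def2-SVP throughout, and the kind of energy is electronic; each barrier stands above the reactant at its lowest located minimum. In the gas phase this step's barrier is 52.3 kcal/mol; in a conductor-like polarizable continuum model of acetonitrile it is 46.8 kcal/mol: a change of -5.5 kcal/mol. Taking the 111 counted steps of the class together, the shifts centre on a median of -4.0 kcal/mol, with eight of ten inside -5.4 kcal/mol to -2.7 kcal/mol; this step is one of the counted; it lies below that span. When a further step of the class is taken up, the class's rule gives that step's barrier in the conductor-like model of acetonitrile as the one in the gas phase less 4.0 kcal/mol, plus or minus 1.4 kcal/mol, the farthest that the span runs from its median; such a margin leaves the continuum model's own error aside. Carried out on this step, the rule gives 52.3 kcal/mol less 4.0 kcal/mol, that is 48.3 kcal/mol, and the calculation in the conductor-like model of acetonitrile has 46.8 kcal/mol, so that 1.5 kcal/mol lies between the two, outside the margin; without the 4.0 kcal/mol of the rule the gap is 5.5 kcal/mol.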